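The structure is `COc1ccc(-[n+]2noc([O-])c2[CH2:6][n:3]2c3ccccc3[n:7][c:8]2-[c:5]2[cH:4]ccc[c:9]2[Br:1])cc1`. Begin at the methoxy group on the far left. It sits on a benzene ring, and the opposite ring carbon is bonded to the positively charged nitrogen of a sydnone, a five-membered mesoionic ring that holds two adjacent nitrogens, one ring oxygen and a carbon bearing an oxide. The remaining sydnone carbon carries a methylene group, and this methylene is bonded to N3 of a benzimidazole. In the five-membered part of that benzimidazole, N3 and N7 are both bonded to C8. C8 is bonded to C5 of a second benzene ring, and C4 and C9 are the ring neighbours of C5. The step is a turn around the bond between two aromatic rings, by way of the flat form. Next to the axis, N3 bears a methylene carbon, N7 is bare, C9 bears a bromine and C4 bears a hydrogen. OrbMol v2 (a neural network potential) produced both energies and geometries.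

Which atoms pass each other on the way through? How far from a common plane do the rings stand at each point? How near do the passing atoms come, and do the axis and its angles give way? What does the climb cost, and where does the end lie against the start?

At the transition state N3 faces C4 and N7 faces C9. At the saddle point the angle between the two ring planes comes to 9°; it is about 65° before the turn and about 70° after the turn. The dihedral angle N3-C8-C5-C9 measures 171° at the saddle. At the saddle point, where N3 meets C4, H6···H4 is down to 1.95 Å, and at the transition state, where N7 meets C9, N7···Br1 is down to 2.95 Å. Before the turn the angle C8-C5-C4 is 119°, at the saddle point 121°, after the turn 118°. The potential approximates ωB97M-V in def2-TZVPD. C8-C5 stays at 1.48 Å throughout.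

The measure is gas-phase electronic energy, from the starting minimum. The path begins with a climb of 11.4 kcal/mol to the saddle point. A single starting conformer lies behind the barrier. The end lies at 0.6 kcal/mol against the start, which counts as level. The passage with N3 facing C9 was not computed.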